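`C=C/[CH:9]=[C:8](C(F)F)\[CH:5]=[CH:1]/[CH3:4]`

Notes to self, reading the structures first. C4 is a methyl carbon sitting on C1, and it carries H4. C1 is joined by a double bond to C5, and C5 is bonded to C8. C8 carries the difluoromethyl group and is joined by a double bond to C9. C9 carries a vinyl group. The reacting chain therefore runs C4, C1, C5, C8, C9, with a hydrogen donor at one end and a vinyl-bearing carbon at the other.

The step as drawn: `C=C/[CH:9]=[C:8](C(F)F)\[CH:5]=[CH:1]/[CH3:4]>>C=C[CH2:9]/[C:8](C(F)F)=[CH:5]\[CH:1]=[CH2:4]`.

As drawn, from left to right, this step is a [1,5]-sigmatropic hydrogen shift.

H4 is the atom that moves, from C4 to C9: H4-C9 forms and H4-C4 breaks. C4-C1 rises to a double bond, C5-C8 rises to a double bond, C1-C5 drops to a single bond and C8-C9 drops to a single bond. In the product C9 is a methylene carbon holding the vinyl group, and C4 is a terminal methylene end.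

From the structures one would expect the chain to pay for folding into a ring-like loop. The forecaster reasoned that some conjugation would be lost on the way up. The vinyl group on C9 should help modestly by delocalizing the radical-like character developing at that end. The forecaster judged the difluoromethyl group a spectator. The forecaster expected a barrier somewhat below that of a bare pentadiene.

For the energy of the step, the forecaster reasoned that the product would lose one conjugative link. Its alkene substitution pattern should also be less favourable. Some relief around C8 might offset part of that. Overall the forecaster expected a mildly uphill step.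

Now the climb. For everything below, the level is ωB97M-V/def2-TZVP//B3LYP-D3(BJ)/def2-SVP in the gas phase, the energies are given in electronic energy and a barrier is counted from the reactant at its lowest located minimum, unless something else is named. On that count the calculation finds a 42.3 kcal/mol barrier at ωB97M-V/def2-TZVP//B3LYP-D3(BJ)/def2-SVP in the gas phase, in electronic energy, above the reactant at its lowest located minimum. The blind forecast of 34.0 kcal/mol for the barrier in electronic energy above the reactant at its lowest located minimum at ωB97M-V/def2-TZVP//B3LYP-D3(BJ)/def2-SVP in the gas phase proved 8.3 kcal/mol too low.

Next, the kind of energy. Adding zero-point energy brings a 39.2 kcal/mol barrier at ωB97M-V/def2-TZVP//B3LYP-D3(BJ)/def2-SVP in the gas phase, in electronic energy with zero-point energy, above the reactant at its lowest located minimum. Enthalpy comes out as a 38.6 kcal/mol barrier at ωB97M-V/def2-TZVP//B3LYP-D3(BJ)/def2-SVP in the gas phase, in enthalpy, above the reactant at its lowest located minimum. The free energy gives a 40.0 kcal/mol barrier at ωB97M-V/def2-TZVP//B3LYP-D3(BJ)/def2-SVP in the gas phase, in free energy (harmonic, 1 atm), above the reactant at its lowest located minimum. With the low modes treated after Grimme, the value is a 40.0 kcal/mol barrier at ωB97M-V/def2-TZVP//B3LYP-D3(BJ)/def2-SVP in the gas phase, in free energy (low modes after Grimme, 1 atm), above the reactant at its lowest located minimum.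

The standard state of a free energy for a dissolved species is the reference concentration at which that free energy is quoted. Switching the standard state gives a 40.0 kcal/mol barrier at ωB97M-V/def2-TZVP//B3LYP-D3(BJ)/def2-SVP in the gas phase, in free energy (harmonic, 1 M), above the reactant at its lowest located minimum. Applying both treatments gives a 40.0 kcal/mol barrier at ωB97M-V/def2-TZVP//B3LYP-D3(BJ)/def2-SVP in the gas phase, in free energy (low modes after Grimme, 1 M), above the reactant at its lowest located minimum.

The starting point of the count is a choice too. Taking the other zero, the calculation has a 36.9 kcal/mol barrier at ωB97M-V/def2-TZVP//B3LYP-D3(BJ)/def2-SVP in the gas phase, in electronic energy, above the minimum at the reactant end of the path.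

Last, where the step leads. The step ends at a 3.7 kcal/mol reaction energy at ωB97M-V/def2-TZVP//B3LYP-D3(BJ)/def2-SVP in the gas phase, in electronic energy, between the reactant and the product, each at its lowest located minimum. The blind forecast of 4.0 kcal/mol for the reaction energy in electronic energy between the reactant and the product, each at its lowest located minimum at ωB97M-V/def2-TZVP//B3LYP-D3(BJ)/def2-SVP in the gas phase proved 0.3 kcal/mol too high, which counts as a hit. The path ends show a 0.1 kcal/mol reaction energy at ωB97M-V/def2-TZVP//B3LYP-D3(BJ)/def2-SVP in the gas phase, in electronic energy, between the minima at the two ends of the path. Beside it stands a 1.9 kcal/mol reaction energy at B3LYP-D3(BJ)/def2-SVP in the gas phase, in electronic energy, between the minima at the two ends of the path.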